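Look at the ring in `C[C@@H:1]1[CH:4]=[C:8](c2ccc(Cl)cc2)[CH2:5][C:2](=O)[O:7]1`. C1 carries a methyl group and is bonded to the ring oxygen O7. C2 is the carbonyl carbon, joined to O7 on one side and to the methylene carbon C5 on the other. C8 bears the chlorophenyl group and sits between C5 and C4, with a double bond to C4, and C4 is joined to C1. That makes a six-membered ring holding one ester link and one carbon-carbon double bond, with the aryl group on that double bond.

The step as drawn is `C[C@@H:1]1[CH:4]=[C:8](c2ccc(Cl)cc2)[CH2:5][C:2](=O)[O:7]1>>C/[CH:1]=[CH:4]\[C:8](c1ccc(Cl)cc1)=[CH2:5].O=[C:2]=[O:7]`. As drawn, from left to right, this step is a retro-hetero-Diels-Alder loss of carbon dioxide from a 3,6-dihydro-2-pyranone to a diene.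

Reading the two sides against each other, C5-C2 breaks and C1-O7 breaks. C5-C8 rises to a double bond, and so does C4-C1. O7-C2 rises to a double bond as well, while C8-C4 drops to a single bond. The right side holds an open chain running C1, C4, C8, C5, with the methyl group still on C1 and the chlorophenyl group still on C8, plus a carbon dioxide built from C2, O7 and the carbonyl oxygen.

Two things stay open for anyone planning on this ring. How high is the saddle point between these two sides? And how much does that figure depend on the level used?

The calculation located the saddle point and the minima on both sides at B3LYP-D3(BJ)/def2-SVP, and every other level is a single point on those geometries. Barriers are counted from the reactant at its lowest located minimum; unless something else is named they are given in electronic energy, in the gas phase, at B3LYP-D3(BJ)/def2-SVP.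

Take the other levels one at a time. A change of basis set alone comes first: set against B3LYP-D3(BJ)/def2-SVP, B3LYP-D3(BJ)/6-31G(d)//B3LYP-D3(BJ)/def2-SVP moves the barrier, counted from the reactant at its lowest located minimum, by 0.8 kcal/mol, which counts as about the same, both in electronic energy in the gas phase. Then comes a different functional on the same basis set: set against B3LYP-D3(BJ)/def2-SVP, PBE0-D3(BJ)/def2-SVP//B3LYP-D3(BJ)/def2-SVP raises the barrier, counted from the reactant at its lowest located minimum, by 5.4 kcal/mol, both in electronic energy in the gas phase. The third level differs in functional and basis set alike: set against B3LYP-D3(BJ)/def2-SVP, ωB97X-D/6-311+G(d,p)//B3LYP-D3(BJ)/def2-SVP raises the barrier, counted from the reactant at its lowest located minimum, by 3.8 kcal/mol, both in electronic energy in the gas phase.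

The height of the saddle point itself comes next, starting from the geometry's own level. The barrier in electronic energy above the reactant at its lowest located minimum in the gas phase, always with the saddle point and the minima on both sides as optimised at B3LYP-D3(BJ)/def2-SVP, comes to 42.2 kcal/mol at B3LYP-D3(BJ)/def2-SVP, 43.2 kcal/mol at B3LYP/def2-SVP, 41.4 kcal/mol at B3LYP-D3(BJ)/6-31G(d), 47.6 kcal/mol at PBE0-D3(BJ)/def2-SVP and 46.0 kcal/mol at ωB97X-D/6-311+G(d,p).

Now the two ends of the step, with the diene `C=C(/C=C\C)c1ccc(Cl)cc1` and carbon dioxide `O=C=O` set against `C[C@@H]1C=C(c2ccc(Cl)cc2)CC(=O)O1`. For this change the calculation reaches a reaction energy in electronic energy between the separate, relaxed molecules of the two sides at B3LYP-D3(BJ)/def2-SVP in the gas phase that comes to 6.7 kcal/mol. The same two sides give a reaction energy in electronic energy between the separate, relaxed molecules of the two sides at B3LYP/def2-SVP//B3LYP-D3(BJ)/def2-SVP in the gas phase that comes to 3.5 kcal/mol and a reaction energy in electronic energy between the separate, relaxed molecules of the two sides at B3LYP-D3(BJ)/6-31G(d)//B3LYP-D3(BJ)/def2-SVP in the gas phase that comes to 7.4 kcal/mol. Beside these stand a reaction energy in electronic energy between the separate, relaxed molecules of the two sides at PBE0-D3(BJ)/def2-SVP//B3LYP-D3(BJ)/def2-SVP in the gas phase that comes to 13.4 kcal/mol and a reaction energy in electronic energy between the separate, relaxed molecules of the two sides at ωB97X-D/6-311+G(d,p)//B3LYP-D3(BJ)/def2-SVP in the gas phase that comes to 4.2 kcal/mol.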